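`CC(C)/[CH:6]=[CH:7]/[CH2:2][B:5]1OCCO1`

A: Start with what is drawn. An isopropyl group sits on C6, and C6 carries a double bond to C7. C7 is joined to the methylene carbon C2, and C2 carries B5. That boron is also bound to two oxygens of a ring.

B: Show me the step.

A: `CC(C)/[CH:6]=[CH:7]/[CH2:2][B:5]1OCCO1>>CC(C)[C@@H:6]([CH:7]=[CH2:2])[B:5]1OCCO1`. B5-C6 forms and B5-C2 breaks, while C7-C6 drops to a single bond and C2-C7 rises to a double bond. The step drawn here, read from left to right, is a 1,3-borotropic shift of an allylboron compound.

B: What would one expect from these structures?

A: The forecaster pictured B5, C2, C7 and C6 bound in one cyclic array. It reasoned that this array would couple the two boron-carbon bonds, and it expected them to change together.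

B: And the height of the barrier?

A: The forecaster reasoned that the two oxygens would feed the empty orbital of B5. It concluded that the shift should then be hard.

B: Where should the transition state lie?

A: The forecaster judged the step uphill because the alkene would end up terminal and boron would end up on a secondary carbon. It concluded that the transition state should lie late. It assumed a single transition state with no intermediate, and it concluded that the path would run in one stage.

B: On what footing do the numbers stand?

A: Unless something else is named, an energy here is an electronic energy at B3LYP-D3(BJ)/def2-SVP in the gas phase, and a barrier is counted from the minimum at the reactant end of the path. The bond orders are of Wiberg's kind, in the IAO basis.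

B: Where do B5-C6 and B5-C2 stand on the way up?

A: At 26% of the stretch of the path in which the bonds change the electronic energy at B3LYP-D3(BJ)/def2-SVP in the gas phase is 28.9 kcal/mol above the minimum at the reactant end of the path, with B5-C6 at 2.22 Å (bond order 0.19), B5-C2 at 1.60 Å (0.86).

B: Where does the transition state lie?

A: The transition state comes at 54% of the stretch of the path in which the bonds change. The blind forecast that the transition state would be late does not hold: judged by how far the bond changes have come at the transition state, 53% on average (under 40% early, over 60% late), the transition state is central; the per cent of the stretch says where it lies on the way, which is another measure.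

B: How far along are B5-C6 and B5-C2 there?

A: B5-C6 and B5-C2 are about equally far along at the transition state. B5-C6 reaches half of its change at 51% of the stretch of the path in which the bonds change. B5-C2 reaches half of its change at 54% of that stretch. Now the sequence. The blind forecast that the two bonds would change together along the path is left without a verdict here.

B: How high is the top of the climb?

A: The climb comes out as a 40.3 kcal/mol barrier in electronic energy above the minimum at the reactant end of the path at ωB97M-V/def2-TZVP//B3LYP-D3(BJ)/def2-SVP in the gas phase. The path itself shows a 41.5 kcal/mol barrier in electronic energy above the minimum at the reactant end of the path at B3LYP-D3(BJ)/def2-SVP in the gas phase. The blind forecast of 34.0 kcal/mol for the barrier in electronic energy above the minimum at the reactant end of the path at B3LYP-D3(BJ)/def2-SVP in the gas phase came out 7.5 kcal/mol too low.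

B: And past the top, what of B5-C2?

A: At 76% of the stretch of the path in which the bonds change the electronic energy at B3LYP-D3(BJ)/def2-SVP in the gas phase is 33.3 kcal/mol above the minimum at the reactant end of the path, with B5-C6 at 1.61 Å (bond order 0.80), B5-C2 at 2.20 Å (0.22). The point at 76% of that stretch is not the path's end: its energy stands 31.1 kcal/mol above the minimum at the product end of the path. The calculation gives a reaction energy of 2.2 kcal/mol in electronic energy between the minima at the two ends of the path at B3LYP-D3(BJ)/def2-SVP in the gas phase.

B: What of the shape of the path?

A: The blind forecast that the path would run in one stage holds: along the path the bonds change in one stage.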